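Start with what the forecaster had in hand: the structures, the bonds that change, the level, the medium and the question. No number from the calculation reached it. The reaction as drawn is `CC(=O)[C:6]#[N+:8][O-:2].C[C:7]#[C:5]c1ccoc1>>CC(=O)[c:6]1[n:8][o:2][c:7](C)[c:5]1-c1ccoc1`. The step drawn here, read from left to right, is a 1,3-dipolar cycloaddition of a nitrile oxide to an alkyne. Partner A is `CC(=O)[C:6]#[N+:8][O-:2]`, which bears O2, C6 and N8, and partner B is `C[C:7]#[C:5]c1ccoc1`, which bears C5 and C7.

Reading the drawing: partner A has an acetyl group on C6, and N8 sits between C6 and O2. Partner B has a triple bond between C5 and C7, with a methyl group on C7 and a furan ring on C5. Two bonds must form, C6-C5 and O2-C7, each joining an end of partner A to an end of partner B. The product carries a new five-membered ring, in which O2 is bonded to N8 and C7.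

The forecaster reasoned that the acetyl group should pull electron density out of the dipole and make C6 the more electrophilic end. It reasoned that the furan ring should polarise the triple bond, so C6 and C5 would be the best-matched termini, but that match is probably mistaken, as an electron-rich furan on C5 should make C7 the more nucleophilic alkyne carbon. On its own picture the forecaster expected C7 to be less polarised, and it mistook O2 for the less nucleophilic end, though oxygen is the nucleophilic end of a nitrile oxide; from this it reasoned that O2-C7 should be the longer of the two forming distances. It thought the acetyl-bearing dipole should keep the barrier down, while the internal alkyne and the furan ring should push it up. The forecaster expected a strongly exothermic ring closure, and that should place the transition state early, with both forming bonds still long.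

Now the saddle point itself, carbon-carbon contact to begin with. The optimised structure has a C6-C5 distance of 2.24 Å at the transition state. The forecast of 2.17 Å for C6-C5 was 0.07 Å too short, which counts as a hit. On the oxygen side, the same structure has an O2-C7 distance of 2.36 Å. The forecast of 2.40 Å for O2-C7 was 0.04 Å too long, which counts as a hit. For scale, the finished ring has a C6-C5 distance of 1.44 Å at the product end of the path and an O2-C7 distance of 1.35 Å.

Distances alone leave the electronic side open, so bond orders next. The charges are IAO charges and the bond orders are of Wiberg's kind, in the IAO basis, at B3LYP-D3(BJ)/def2-SVP. In those terms the saddle point has a bond order of 0.26 for C6-C5 at the transition state and a bond order of 0.18 for O2-C7. The bonds carried over from the partners stand at a bond order of 1.46 for N8-O2, a bond order of 2.04 for C6-N8 and a bond order of 2.48 for C5-C7. C6-C5 has covered 22% of the way to its product bond order, and O2-C7 has covered 16% of the way to its product bond order. On average the two forming bonds stand at 19% of their change in bond order. The blind forecast that the transition state would be early holds: the transition state is early. Along the path the bonds change in one stage.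

Next, the traffic between the two molecules. On charge, partner A has taken up 0.07 e of charge at the transition state, and partner B has given up 0.07 e of charge at the transition state. On the frontier orbitals, the gap from the HOMO of partner A to the LUMO of partner B at B3LYP-D3(BJ)/def2-SVP, 7.4 eV, is larger than the gap from the HOMO of partner B to the LUMO of partner A at B3LYP-D3(BJ)/def2-SVP, 3.8 eV.

Energies now, and the convention for them goes down here once. The level is ωB97M-V/def2-TZVP//B3LYP-D3(BJ)/def2-SVP in the gas phase and the energies are given in electronic energy, unless something else is named; a barrier is counted from the separated molecules. Both molecules have to be deformed to reach the saddle point, and the electronic distortion energy of partner A at B3LYP-D3(BJ)/def2-SVP in the gas phase, 19.0 kcal/mol, is larger than that of partner B, 8.2 kcal/mol. Set against that stands an electronic interaction energy of -15.1 kcal/mol between the two distorted partners at the transition state at B3LYP-D3(BJ)/def2-SVP in the gas phase. The step as a whole has a reaction energy in electronic energy between the separate, relaxed molecules of the two sides at ωB97M-V/def2-TZVP//B3LYP-D3(BJ)/def2-SVP in the gas phase that comes to -86.5 kcal/mol.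

Last question for these notes: how high is the barrier? The barrier in electronic energy above the separated molecules in the gas phase, always with the saddle point and the minima on both sides as optimised at B3LYP-D3(BJ)/def2-SVP, comes to 12.0 kcal/mol at B3LYP-D3(BJ)/def2-SVP, 10.1 kcal/mol at B3LYP-D3(BJ)/6-31G(d), 16.9 kcal/mol at M06-2X/6-311+G(d,p), 18.9 kcal/mol at ωB97X-D/def2-TZVP and 15.9 kcal/mol at ωB97M-V/def2-TZVP. The blind forecast of 11.5 kcal/mol for the barrier in electronic energy above the separated molecules at ωB97M-V/def2-TZVP//B3LYP-D3(BJ)/def2-SVP in the gas phase was 4.4 kcal/mol too low.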